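Study note, one step: `C[C@H:6]1[N:5]=[N:9][CH2:8][CH:2]=[C:4]1C(F)(F)F>>C/[CH:6]=[C:4](/C(F)(F)F)[CH:2]=[CH2:8].[N:5]#[N:9]`.

Seeing a ring that holds an azo link, the forecaster reasoned that the leaving nitrogen molecule would be extremely stable and the driving force very large. That should place the transition state early. The forecaster argued that the two breaking bonds would differ. The methyl group on C6 should stabilise the partial radical or allylic character that would build there as the bond to N5 lengthens. The forecaster therefore expected C6-N5 to be clearly longer at the transition state than C8-N9. For the barrier, the forecaster reasoned that ring azo compounds of this type should lose nitrogen readily on mild heating. The methyl group at the weaker bond should moderate that barrier slightly downward.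

Now the drawn structures, atom by atom. The ring has six atoms: C6, N5, N9, C8, C2 and C4. N5 and N9 share the double bond of the azo link, and C2 and C4 share the carbon-carbon double bond. Each nitrogen is bonded to one ring carbon, N5 to C6 and N9 to C8. C2 sits between C8 and C4. C6 bears the methyl group and a hydrogen, C4 bears the trifluoromethyl group, and C8 is a methylene end. C6-N5 and C8-N9 break, so the nitrogen pair leaves the ring as dinitrogen. C6-C4 rises to a double bond and C2-C8 rises to a double bond, while C4-C2 drops to a single bond. N9-N5 ends as a triple bond. The carbon chain that remains runs C6, C4, C2, C8.

As drawn, from left to right, this step is a retro-Diels-Alder loss of dinitrogen from a 3,6-dihydropyridazine to a diene.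

The path runs in one stage.

So what do the two carbon-nitrogen bonds look like on the way out? The optimised structure at the start has C6-N5 at 1.50 Å at the reactant end of the path and C8-N9 at 1.50 Å. The bond on the methyl side comes next, with C6-N5 at 1.80 Å at the transition state. The forecast of 2.25 Å for C6-N5 is 0.45 Å longer than the calculated value. The bond on the methylene side stands with C8-N9 at 1.93 Å. The forecast of 2.02 Å for C8-N9 is 0.09 Å longer than the calculated value and counts as a hit. C8-N9 at the transition state, 1.93 Å, is longer than C6-N5, 1.80 Å. The forecast that C6-N5 would be clearly the longer of the two does not hold.

How far have the changing bonds moved at that point? The charges are IAO charges and the bond orders are of Wiberg's kind, in the IAO basis, at B3LYP-D3(BJ)/def2-SVP. The two carbon-nitrogen bonds carry C6-N5 with a bond order of 0.59 at the transition state and C8-N9 with a bond order of 0.52. The carbon skeleton has C6-C4 with a bond order of 1.21, C2-C8 with a bond order of 1.33 and C4-C2 with a bond order of 1.53. The nitrogen pair has N9-N5 with a bond order of 2.39. C6-N5 has covered 38% of the way to its product bond order, and C8-N9 has covered 46% of the way to its product bond order. On average the two breaking bonds stand at 42% of their change in bond order. As one overall measure, the structure has a synchronicity of 0.90 at the transition state. On the position of the saddle point along the path: the blind forecast that the transition state would be early does not hold: the transition state is central.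

Now the energies. Energies are given in enthalpy at ωB97M-V/def2-TZVP//B3LYP-D3(BJ)/def2-SVP in the gas phase, unless something else is named, and a barrier is counted from the minimum at the reactant end of the path. For the two ends of the path, the calculation gives a -37.9 kcal/mol reaction energy in enthalpy between the minima at the two ends of the path at ωB97M-V/def2-TZVP//B3LYP-D3(BJ)/def2-SVP in the gas phase.

And how high is the climb? With the saddle point and the minima on both sides kept as optimised at B3LYP-D3(BJ)/def2-SVP, the barrier in enthalpy above the minimum at the reactant end of the path in the gas phase comes to 10.6 kcal/mol at B3LYP-D3(BJ)/def2-SVP, 12.7 kcal/mol at M06-2X/6-311+G(d,p), 13.9 kcal/mol at M06-2X/6-31G(d), 16.9 kcal/mol at ωB97X-D/def2-SVP and 14.0 kcal/mol at ωB97M-V/def2-TZVP. The blind forecast of 32.0 kcal/mol for the barrier in enthalpy above the minimum at the reactant end of the path at ωB97M-V/def2-TZVP//B3LYP-D3(BJ)/def2-SVP in the gas phase lies 18.0 kcal/mol over the calculated value.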